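What happens when these two molecules meet as drawn, `C[CH:7]=[N+:1]=[N-:8].c1cc(C[C:5]#[CH:9])co1>>C[C@@H:7]1[N:1]=[N:8][CH:9]=[C:5]1Cc1ccoc1`, how high is the barrier, and what does the transition state look like?

The forecaster thought that the methyl group on C7 would make this carbon more nucleophilic, and that this would help its approach to the alkyne. Let us fix the structures before following that thought any further. The step drawn here, read from left to right, is a 1,3-dipolar cycloaddition of a diazo compound to an alkyne. Partner A is `C[CH:7]=[N+:1]=[N-:8]`, which bears N1, C7 and N8, and partner B is `[CH:9]#[C:5]Cc1ccoc1`, which bears C5 and C9. C7 bears the methyl group, C5 bears the methylene link to the furan ring, and C9 is the terminal alkyne carbon with its hydrogen. Two bonds form, C7-C5 and N8-C9, and a ring of five atoms closes with N1 inside it, while C7-N1 drops to a single bond and C5-C9 drops to a double bond.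

Now back to the forecaster. The forecaster judged that the alkyne would be activated only weakly, since its furylmethyl group would count as an alkyl substituent. The forecaster reasoned that joining C7 to the substituted carbon C5 would cost something, and that the electronic preference of such an alkyne would be small too. The forecaster concluded that the barrier should stand somewhat above the minimum for simple additions of diazo compounds to alkynes. The forecaster expected C7-C5 to be the shorter of the two forming bonds at the transition state, since C7 should be the better nucleophile. The forecaster pictured a strongly exothermic reaction with forming bonds still long and an alkyne only slightly bent. The forecaster concluded that the transition state should be central rather than late.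

Now let us walk along the computed path. In the calculation, the path runs in one stage, and the saddle point carries a single imaginary frequency of 463i cm-1.

Start with the geometry, taking the carbon-carbon contact. The optimised structure has a C7-C5 distance of 2.27 Å at the transition state. The forecast of 2.30 Å for C7-C5 came out 0.03 Å too long, which counts as a hit. The finished ring then has a C7-C5 distance of 1.50 Å at the product end of the path.

Cross now to the other side of the ring, where the saddle point shows an N8-C9 distance of 2.32 Å at the transition state. The forecast of 2.42 Å for N8-C9 came out 0.10 Å too long, which counts as a hit. In the finished ring the same bond has an N8-C9 distance of 1.43 Å at the product end of the path. The imaginary mode divides the motion between these two contacts: C7-C5 makes up 63% of the stretching of the two forming bonds in the imaginary mode, and N8-C9 makes up 37% of the stretching of the two forming bonds in the imaginary mode.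

Distances are one scale, and a second one comes next. Here bond orders are Wiberg bond orders in the IAO basis and charges are IAO charges, at B3LYP-D3(BJ)/def2-SVP. The two new bonds stand at a C7-C5 bond order of 0.29 at the transition state and an N8-C9 bond order of 0.26. Among the bonds already present in the partners, the same structure has a C7-N1 bond order of 1.31, a C5-C9 bond order of 2.58 and an N1-N8 bond order of 2.28. Set against the whole path, C7-C5 has made 29% of its change in bond order, and N8-C9 has made 23% of its change in bond order. On average the two forming bonds stand at 26% of their change in bond order, and the calculation assigns a synchronicity of 0.89 at the transition state. The blind forecast that the transition state would be central does not hold: the transition state is early.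

Next, look at the electrons. Taken on its own, partner A brings the HOMO of partner A at -5.7 eV at B3LYP-D3(BJ)/def2-SVP and the LUMO of partner A at -1.2 eV at B3LYP-D3(BJ)/def2-SVP. Partner B brings the HOMO of partner B at -6.4 eV at B3LYP-D3(BJ)/def2-SVP and the LUMO of partner B at 0.1 eV at B3LYP-D3(BJ)/def2-SVP. Comparing the two pairings, the gap from the HOMO of partner B to the LUMO of partner A at B3LYP-D3(BJ)/def2-SVP, 5.2 eV, is smaller than the gap from the HOMO of partner A to the LUMO of partner B at B3LYP-D3(BJ)/def2-SVP, 5.9 eV. Charge moves between the partners as well: partner A has given up 0.11 e of charge at the transition state, and partner B has taken up 0.11 e of charge at the transition state.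

That leaves your question about the energy. For what comes now, energies are given in enthalpy at M06-2X/def2-TZVP//B3LYP-D3(BJ)/def2-SVP in the gas phase and a barrier is counted from the complex of the two partners, unless something else is named. The step as a whole comes with a reaction energy that comes to -48.2 kcal/mol in enthalpy between the minima at the two ends of the path at M06-2X/def2-TZVP//B3LYP-D3(BJ)/def2-SVP in the gas phase. And how high is the climb on the way there? Keeping the structures of the saddle point and of the minima on both sides as B3LYP-D3(BJ)/def2-SVP gave them, the barrier in enthalpy above the complex of the two partners in the gas phase is 15.4 kcal/mol at B3LYP-D3(BJ)/def2-SVP, 16.2 kcal/mol at B3LYP/6-31G(d), 17.7 kcal/mol at M06-2X/6-311+G(d,p), 19.3 kcal/mol at ωB97X-D/def2-TZVP and 18.9 kcal/mol at M06-2X/def2-TZVP. The blind forecast of 18.5 kcal/mol for the barrier in enthalpy above the complex of the two partners at M06-2X/def2-TZVP//B3LYP-D3(BJ)/def2-SVP in the gas phase came out 0.4 kcal/mol too low, which counts as a hit.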